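A: Start with the drawn structure: `[CH2:2]1[NH:4][CH2:6][CH2:7][N:3](C2=N/C(C(=O)N2)=C\c2ccc(cc2)Cl)[CH2:5]1`.

B: Both geometries and energies were taken from OrbMol v2, which is a neural network potential.

A: Walk it from the chlorine end. A chlorine sits on a benzene ring, opposite the carbon that carries the link onward. That link is a carbon-carbon double bond running to a ring holding a carbonyl, a nitrogen with its hydrogen, and another ring nitrogen.

B: The ring carbon between those two nitrogens carries N3, and N3 opens the moving part. From N3 the ring runs through C5-C2-N4-C6-C7 and returns to N3. C5 and C7 flank N3, C2 and C6 flank N4, and all four are methylene groups. N3 and N4 face each other across the ring. N3 carries the whole head group, while N4 carries H4 alone.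

A: All the motion lies in that ring, with the head group riding on N3.

B: What happens here is a piperazine ring leaving its chair.

A: Does H4 on N4 stand axial or equatorial at the start?

B: In the chair, H4 on N4 is axial.

A: Where does the ring go from there?

B: A chair stands at the start and a boat-like form at the end.

A: Does N3 stay pyramidal along the way, or does it go planar?

B: The sum of the three bond angles at N3 goes from about 355° in the chair to 360° in the transition state and to about 360° in the boat-like form.

A: How deep is the pucker at each point?

B: In the chair the ring's puckering amplitude is 0.52 Å, at the transition state 0.56 Å, in the boat-like form 0.70 Å.

A: What does the walk cost in energy?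

B: The scale is gas-phase electronic energy, from the first minimum. The ring crosses a barrier of 6.0 kcal/mol. The path began from a single initial conformer.

A: Where does the walk end up in energy?

B: Counted from the start, the final form is 3.8 kcal/mol higher. From there the ring needs 2.2 kcal/mol for the reverse step.

A: Which level stands behind these numbers?

B: The potential imitates ωB97M-V/def2-TZVPD.

A: That closes the walk around this ring.

B: Other ways out of this chair, and the other chair, were not computed.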